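Notes to self, for later. Reading the drawing first: `Fc1ccc([N:8]=[N+:9]=[N-:7])cc1.COC(=O)C[C:3]#[CH:2]>>COC(=O)C[c:3]1[n:8](-c2ccc(F)cc2)[n:9][n:7][cH:2]1`. N8 carries the fluorophenyl ring, N9 sits in the middle of the azide, and N7 is its bare end. On the alkyne, C2 carries a hydrogen, and C3 carries a methylene that leads to the methyl ester. N8-C3 and N7-C2 form, so the aryl ring and the ester-bearing methylene land on neighbouring ring atoms. The product is a five-membered ring of three nitrogens and two carbons.

As drawn, from left to right, this step is a 1,3-dipolar cycloaddition of an azide to an alkyne.

The forecaster reasoned that the methylene insulated the triple bond from the ester. It reasoned that no strong polarisation would lower the barrier. The forecaster thought that both partners would have to distort strongly before bonding began. It expected the orientation drawn to add a little on top. The forecaster expected a triple bond and two cumulated double bonds to give way to a ring with two new sigma bonds. It judged that this should release a great deal of energy. It expected the adjacent substituents to temper that slightly.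

On to the numbers: unless something else is named, barriers are counted from the separated molecules and given in electronic energy, in the gas phase, at ωB97M-V/def2-TZVP//B3LYP-D3(BJ)/def2-SVP. The calculation gives this step a 17.8 kcal/mol barrier above the separated molecules, in electronic energy at ωB97M-V/def2-TZVP//B3LYP-D3(BJ)/def2-SVP in the gas phase. The blind forecast of 26.0 kcal/mol for the barrier in electronic energy above the separated molecules at ωB97M-V/def2-TZVP//B3LYP-D3(BJ)/def2-SVP in the gas phase was 8.2 kcal/mol too high.

Zero-point energy is the vibrational energy that a molecule keeps even at absolute zero. With that term included, the step has an 18.9 kcal/mol barrier above the separated molecules, in electronic energy with zero-point energy at ωB97M-V/def2-TZVP//B3LYP-D3(BJ)/def2-SVP in the gas phase. Enthalpy is next, with an 18.5 kcal/mol barrier above the separated molecules, in enthalpy at ωB97M-V/def2-TZVP//B3LYP-D3(BJ)/def2-SVP in the gas phase. Free energy comes after that, and the harmonic treatment brings a 32.0 kcal/mol barrier above the separated molecules, in free energy (harmonic, 1 atm) at ωB97M-V/def2-TZVP//B3LYP-D3(BJ)/def2-SVP in the gas phase. Handling the low modes after Grimme brings a 33.0 kcal/mol barrier above the separated molecules, in free energy (low modes after Grimme, 1 atm) at ωB97M-V/def2-TZVP//B3LYP-D3(BJ)/def2-SVP in the gas phase. Now the standard state: the harmonic route has a 30.1 kcal/mol barrier above the separated molecules, in free energy (harmonic, 1 M) at ωB97M-V/def2-TZVP//B3LYP-D3(BJ)/def2-SVP in the gas phase. The Grimme route has a 31.1 kcal/mol barrier above the separated molecules, in free energy (low modes after Grimme, 1 M) at ωB97M-V/def2-TZVP//B3LYP-D3(BJ)/def2-SVP in the gas phase.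

Next, the level of theory, on unchanged geometries. Here the barrier in electronic energy above the separated molecules in the gas phase, always with the saddle point and the minima on both sides as optimised at B3LYP-D3(BJ)/def2-SVP, comes to 10.9 kcal/mol at B3LYP-D3(BJ)/def2-SVP, 15.5 kcal/mol at ωB97X-D/def2-SVP, 19.8 kcal/mol at ωB97X-D/def2-TZVP and 17.8 kcal/mol at ωB97M-V/def2-TZVP. Taken one at a time, set against B3LYP-D3(BJ)/def2-SVP, ωB97X-D/def2-SVP//B3LYP-D3(BJ)/def2-SVP raises the barrier, counted from the separated molecules, by 4.6 kcal/mol; both barriers are in electronic energy in the gas phase. Likewise, set against B3LYP-D3(BJ)/def2-SVP, ωB97X-D/def2-TZVP//B3LYP-D3(BJ)/def2-SVP raises the barrier, counted from the separated molecules, by 8.9 kcal/mol; both barriers are in electronic energy in the gas phase.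

Last, where the step leads. The path ends with a -66.2 kcal/mol reaction energy between the minima at the two ends of the path, in electronic energy at ωB97M-V/def2-TZVP//B3LYP-D3(BJ)/def2-SVP in the gas phase. The geometry's own level returns a -64.4 kcal/mol reaction energy between the minima at the two ends of the path, in electronic energy at B3LYP-D3(BJ)/def2-SVP in the gas phase. The step also carries a -73.6 kcal/mol reaction energy between the separate, relaxed molecules of the two sides, in electronic energy at ωB97M-V/def2-TZVP//B3LYP-D3(BJ)/def2-SVP in the gas phase. The blind forecast of -55.0 kcal/mol for the reaction energy in electronic energy between the separate, relaxed molecules of the two sides at ωB97M-V/def2-TZVP//B3LYP-D3(BJ)/def2-SVP in the gas phase was 18.6 kcal/mol too high.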